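`COC(=O)[N-:6]/[N+:7](C)=[N:8]/C.CC(=O)O[CH:4]=[CH2:9]>>COC(=O)[N:6]1[N:7](C)[N:8](C)[C@H:4](OC(C)=O)[CH2:9]1`

`CC(=O)[N-:6]/[N+:7](C)=[N:8]/C.CC(=O)O[CH:4]=[CH2:9]>>CC(=O)O[C@H:4]1[N:8](C)[N:7](C)[N:6](C(C)=O)[CH2:9]1`

The two reactions shown share their class: either one, taken from left to right as drawn, is a 1,3-dipolar cycloaddition of an azimine to an alkene.

One swap separates the two: N6 carries a methoxycarbonyl group in the methoxycarbonyl member and an acetyl group in the acetyl member. Note for later: the carbonyl carbon stays on N6 in both, and the swap is what hangs on that carbon, a methoxy group in one member and a methyl group in the other.

Left-hand side of each reaction: two separate molecules. The azimine is an open chain of three nitrogens. N6 is its end atom with the formal negative charge, N7 is the middle atom with a methyl group and the formal positive charge, and N8 is the other end atom, with a methyl group and a double bond to N7. The alkene partner has a double bond between C4 and C9, with an acetoxy group on C4 and C9 as a methylene end.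

Right-hand side of each: one molecule, a five-membered ring of N6, N7, N8, C4 and C9, with no formal charges. Two bonds are new: N8-C4 forms and N6-C9 forms. No bond is severed outright, but N8-N7 drops to a single bond, and C4-C9 drops to a single bond.

The swapped group sits on N6 on both sides, which makes it a substituent on an atom that takes a new bond: a chain end on the left, a ring atom on the right.

Reactants and products keep the structures optimised at B3LYP-D3(BJ)/def2-SVP, at whichever level their energy is computed; neither the kind of energy nor the medium changes: each number is an electronic reaction energy in the gas phase; a difference of 1.0 kcal/mol or less is too close to call; above that, the lower reaction energy is the more negative or less positive one; right-hand side less left-hand side, taken between the separate, relaxed molecules of the two sides: that is either member's reaction energy.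

At B3LYP/def2-SVP, -39.4 kcal/mol is computed as the reaction energy of the methoxycarbonyl member, -44.6 kcal/mol as that of the acetyl member; the difference comes to 5.2 kcal/mol, and the lower value belongs to the acetyl member.

The reaction energies at B3LYP-D3(BJ)/def2-SVP are -47.7 kcal/mol (the methoxycarbonyl member) and -53.5 kcal/mol (the acetyl member): the acetyl member is lower in reaction energy by 5.8 kcal/mol.

The difference, the acetyl member's reaction energy less the methoxycarbonyl member's, is what a formal exchange would cost or give: the acetyl member's reaction forwards together with the methoxycarbonyl member's backwards.

Between B3LYP/def2-SVP and B3LYP-D3(BJ)/def2-SVP the shifts in reaction energy are -8.3 kcal/mol for the methoxycarbonyl member, -8.9 kcal/mol for the acetyl member; the difference between the two changes by 0.6 kcal/mol, from -5.2 kcal/mol to -5.8 kcal/mol.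

For 300 counted pairs from 222 reactions of the class, this change of level shifts a reaction energy by 9.4 kcal/mol and the difference within a pair by 0.5 kcal/mol, median sizes; in eight pairs out of ten the difference changes by at most 1.1 kcal/mol; for the 228 pairs that can be ranked at B3LYP/def2-SVP, the ranking at B3LYP-D3(BJ)/def2-SVP is the same in 213, reversed in none and too close to call in 15; this pair is one of the pairs counted for the class.

Given a further pair from this class, take the difference as it stands at B3LYP/def2-SVP and use that value at B3LYP-D3(BJ)/def2-SVP: eight pairs out of ten stay within 1.1 kcal/mol; the lower member stays the lower in 213 of 228 pairs that can be ranked; single reaction energies are shifted at least twice as much, 9.4 kcal/mol against 0.5 kcal/mol in the median; agreement between the two settings is counted; the accuracy of either level is a separate matter.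

For this pair the rule is off by 0.6 kcal/mol, a miss within the 1.1 kcal/mol that covers eight pairs in ten; at B3LYP/def2-SVP as at B3LYP-D3(BJ)/def2-SVP, the lower reaction energy belongs to the acetyl member.

How often such an estimate holds was counted on some computed cases of the class; for further cases it may hold less often.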